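I start at the reactant end of the path, with the drawing in front of me. The step as drawn is `COC(=O)C[N+:7](=[CH2:5])[O-:3].C=CC[CH:8]=[CH2:4]>>C=CC[C@H:8]1[CH2:5][N:7](CC(=O)OC)[O:3][CH2:4]1`.

The step drawn here, read from left to right, is a 1,3-dipolar cycloaddition of a nitrone to an alkene.

I take the left partner. `[CH2:5]=[N+:7]([O-:3])CC(=O)OC` has a central nitrogen, N7, with a formal positive charge. N7 is doubly bonded to the methylene carbon C5 and singly bonded to O3, which carries a formal negative charge. The third substituent on N7 is a methylene that bears the methyl ester group.

The right partner is `C=CC[CH:8]=[CH2:4]`. It has two terminal double bonds with one methylene between them. One of them reacts, and its carbons are C8 and C4, with C4 at the terminal end. The other double bond stays as drawn, inside the allyl group on C8.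

Now the product side. `C=CC[C@@H:8]1[CH2:4][O:3][N:7](CC(=O)OC)[CH2:5]1` holds a ring of five atoms, and I walk round it: N7, C5, C8, C4, O3. Two bonds form, C5-C8 and O3-C4. C5-N7 drops to a single bond. C8-C4 drops to a single bond as well. The formal charges on N7 and O3 are gone from the drawing. This path is the exo one, and its reacting atoms form a ring of five. Three things stay open for me, and I ask each one where the path reaches it.

I fix my terms now. Unless the sentence names something else, read every energy as electronic energy at B3LYP-D3(BJ)/def2-SVP in the gas phase and every barrier as measured from the complex of the two partners. For the bonds, by bond order is meant the Wiberg bond order in the IAO basis.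

I walk along the path and watch two pairs of atoms: C5 with C8, and O3 with C4. These are the atoms that end up bonded. Once 24% of the stretch of the path in which the bonds change lies behind, the electronic energy at B3LYP-D3(BJ)/def2-SVP in the gas phase has come to 7.9 kcal/mol above the complex of the two partners; C5-C8 measures 2.48 Å (bond order 0.14), O3-C4 measures 2.37 Å (0.14).

I keep walking. Where does the transition state lie? The transition state lies at 48% of the stretch of the path in which the bonds change.

How high does it stand? The calculation gives a barrier that comes to 11.7 kcal/mol above the complex of the two partners, in electronic energy at B3LYP-D3(BJ)/def2-SVP in the gas phase, and alongside it stands a barrier that comes to 15.3 kcal/mol above the complex of the two partners, in electronic energy at ωB97M-V/def2-TZVP//B3LYP-D3(BJ)/def2-SVP in the gas phase.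

Is it early or late? Early or late is judged here by the bond orders: on average the two forming bonds have come 37% of their way at the transition state (early under 40%, late over 60%), which makes it early; the place on the way, in per cent of the stretch, is a second measure.

I commit that to memory and note the shape of the profile. The path runs in one stage.

I walk on and return to C5-C8 and O3-C4, the two new bonds. Once 75% of the stretch of the path in which the bonds change lies behind, the electronic energy at B3LYP-D3(BJ)/def2-SVP in the gas phase has come to 0.6 kcal/mol above the complex of the two partners; C5-C8 measures 1.84 Å (bond order 0.78), O3-C4 measures 1.88 Å (0.68).

At 75% of that stretch the path is not yet at its end: the energy there lies 29.8 kcal/mol above the minimum at the product end of the path.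

The calculation then gives a reaction energy of -29.2 kcal/mol between the minima at the two ends of the path, in electronic energy at B3LYP-D3(BJ)/def2-SVP in the gas phase.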